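In `N[C:8](N)=[CH2:9].C=[CH:5][NH2:4]>>C=[CH:5][CH2:9][C:8](N)(N)[NH2:4]` the bonds to be made are C9-C5 and C8-N4, and the bond to be broken is N4-C5. The steps of one class all share one pattern of changing bonds between the same elements; in this step a carbon-carbon bond forms, a carbon-nitrogen bond forms, a carbon-nitrogen bond breaks and a carbon-carbon double bond becomes a single bond; the members are steps that start from two molecules, taken from a public data set and computed anew. The sorting looks at the changing bonds and at which of them share an atom, at nothing beyond in the molecules; the members hold up to 10 non-hydrogen atoms. One reactant, `[CH2:9]=[C:8](N)N`, is an ethene with two amino groups on one carbon: C8 carries both of them and is double-bonded to C9, a methylene end with two hydrogens. The other reactant, `C=[CH:5][NH2:4]`, is aminoethene: C5 carries one hydrogen, the amino nitrogen N4 with its two hydrogens, and a double bond to an unlabelled methylene carbon. Both molecules are neutral. N4 goes to C8 and C5 goes to C9, one at each end of the double bond between these two carbons, and C8-C9 drops to a single bond. At the saddle point C5, N4, C8 and C9 form a ring of four atoms. In the product, `C=[CH:5][CH2:9][C:8](N)(N)[NH2:4]`, C8 bears three amino groups and C9 is a methylene group linking it to C5, which now bears carbon where it bore nitrogen. Counted from the separated molecules: electronic energies, gas phase, geometries from B3LYP-D3(BJ)/def2-SVP throughout. Between M06-2X/def2-TZVP and ωB97M-V/def2-TZVP this step's barrier moves by -2.5 kcal/mol: from 59.7 kcal/mol to 57.2 kcal/mol. In its class, 217 steps computed alike, the same change comes to -0.9 kcal/mol in the median and to between -2.0 kcal/mol and +0.2 kcal/mol in eight of ten: this step lies under the lower end of that span. Here the allowance outweighs the class's median move, -0.9 kcal/mol; what carries over to a next step computed alike is the barrier at M06-2X/def2-TZVP plus the class's median, with an allowance of 1.1 kcal/mol, as an estimate of the barrier at ωB97M-V/def2-TZVP: it held in eight of ten or more of these steps. With nothing added this step's barriers at M06-2X/def2-TZVP and at ωB97M-V/def2-TZVP lie 2.5 kcal/mol apart; once the median is added the distance is 1.6 kcal/mol (the sum: 58.8 kcal/mol): outside the allowance. This step belongs to the 217 steps counted.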